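Let us begin at the reactant end of the path, before any bond has started to change. Here is the step as drawn, with labels on the reacting atoms: `C[C:2](=O)[O:1]/[C:9](C)=[CH:5]\[C:6](C1OCCO1)=[O:4]>>C[C:2](=O)[O:4]/[C:6](C1OCCO1)=[CH:5]\[C:9](C)=[O:1]`. As drawn, from left to right, this step is a 1,5-shift of an acyl group between the two oxygens of an enol ester of a 1,3-dicarbonyl compound.

Now read the left side with me. What is the reactant? Take the acyl group: C2 carries a methyl group and a carbonyl oxygen, and its third link runs to O1. O1 in turn is bonded to C9, an alkene carbon. So you have an ester whose single-bonded oxygen belongs to an enol. What else does C9 carry? A methyl group, and a double bond to C5. C5 bears one hydrogen and links on to C6. C6 is a ketone carbon, double-bonded to O4, and its remaining substituent is the acetal carbon of a ring.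

Count that ring with me: three carbons and two oxygens, five members, with both ring oxygens joined to the one carbon that is attached to the chain.

So what stands at the reacting atoms? O1 and O4 are the two ends of a chain through C9, C5 and C6. A methyl group is on C9, a hydrogen is on C5, and the ring is on C6.

Which bonds must change? O4-C2 forms. O1-C2 breaks. The acyl group goes over from O1 to O4, and C2 is the atom that changes partners. The chain answers in the same step: C6-C5 rises to a double bond, and C9-O1 rises to a double bond. O4-C6 drops to a single bond, and C5-C9 drops to a single bond.

And the right side? The product is again an enol ester, an isomer of the reactant. O4 now carries the acyl group, and C6 carries O4, the ring and a double bond to C5. C9 has become the carbonyl carbon of a methyl ketone, with O1 as its oxygen. The methyl group, the hydrogen and the ring stay on the atoms that held them, and none of the ring's bonds changes as drawn. What differs, then? The acyl group stood on the oxygen at the methyl end of the chain, and it ends on the oxygen at the ring end.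

A bond's progress is the share made of its change in Wiberg bond order from end to end of the path; the energies, electronic, in the gas phase, at B3LYP-D3(BJ)/def2-SVP, count from the minimum at the reactant end of the path. The barrier comes to 12.9 kcal/mol, the reaction energy to -2.1 kcal/mol. The saddle point has O4-C2 at 1.75 Å (bond order 0.47) and O1-C2 at 1.74 Å (bond order 0.48). 49%: so far, on the mean, the two forming and breaking bonds have come at the saddle point; over 73 steps of the class, computed alike, the median is 50%, and the middle eight tenths run from 49% to 51%: this step lies at the lower edge of that span. Of these steps the half with a reaction energy of +0.3 kcal/mol or under has its saddle points at a median of 50%, the other half at 51%: in this class the two halves do not part clearly; this step is of the half with the lower reaction energies. Three classes computed alike, in the order of their median reaction energies, each with that median and with the median of how far the bonds have come at its saddle points: a 1,3-dipolar cycloaddition of a nitrone to an alkyne, 223 steps: -43.3 kcal/mol, 31%; a hetero-Diels-Alder reaction of a heterodiene with an alkene, 165 steps: -29.0 kcal/mol, 35%; this step's class, 73 steps: +0.3 kcal/mol, 50%.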